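I start from the bonds in `[CH:9]#[N+:2][NH-:1].CC(C)(C)[C:5]1=[CH:7]CCC1>>CC(C)(C)[C@@:5]12CCC[C@@H:7]1[CH:9]=[N:2][NH:1]2`: C9-C7 and N1-C5 have to be made. I count two new bonds and no bond lost outright. On the left, C9 is a carbon with one hydrogen, triply bonded to N2, and N2 carries the positive charge. N1 holds one hydrogen and the negative charge. C5 and C7 are the two ends of the ring double bond, and the tert-butyl group stands on C5. C7-C5 drops to a single bond. C9-N2 is triple on the left and double on the right.

As drawn, from left to right, this step is a 1,3-dipolar cycloaddition of a nitrile imine to an alkene.

I commit to the atoms now. C9 goes to C7, N1 goes to C5, and the new ring holds C5, C7, C9, N2 and N1. The original five-membered ring stays and shares C7-C5 with the new one. At the saddle point the reacting atoms form a ring of five atoms.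

I need a height for that saddle point. Its structure and the minima on both sides were optimised at B3LYP-D3(BJ)/def2-SVP. The levels B3LYP-D3(BJ)/6-31G(d) and M06-2X/6-31G(d) are single points on those structures. What does each of these two levels do to the barrier? How high is the barrier at each? What reaction energy comes with each?

What follows is electronic energy at B3LYP-D3(BJ)/def2-SVP in the gas phase, with each barrier counted from the separated molecules, wherever nothing else is named.

I change the basis set and keep the rest. Going from B3LYP-D3(BJ)/def2-SVP to B3LYP-D3(BJ)/6-31G(d)//B3LYP-D3(BJ)/def2-SVP, in electronic energy in the gas phase, moves the barrier, counted from the separated molecules, by 0.9 kcal/mol: the two values count as about the same. Now I go back to my starting level and take the other one, which differs in functional and in basis set. Going from B3LYP-D3(BJ)/def2-SVP to M06-2X/6-31G(d)//B3LYP-D3(BJ)/def2-SVP, in electronic energy in the gas phase, raises the barrier, counted from the separated molecules, by 1.5 kcal/mol.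

Now the heights themselves. One set of structures, the saddle point and the minima on both sides as optimised at B3LYP-D3(BJ)/def2-SVP, gives a barrier in electronic energy above the separated molecules in the gas phase of 4.1 kcal/mol at B3LYP-D3(BJ)/def2-SVP, 3.2 kcal/mol at B3LYP-D3(BJ)/6-31G(d) and 5.6 kcal/mol at M06-2X/6-31G(d).

The reaction energy is my last question, taken in the same order of levels. It runs from the separate starting pair to the fused product. I write down a -63.7 kcal/mol reaction energy at B3LYP-D3(BJ)/def2-SVP in the gas phase, in electronic energy, between the separate, relaxed molecules of the two sides. Beside it I set a -64.6 kcal/mol reaction energy at B3LYP-D3(BJ)/6-31G(d)//B3LYP-D3(BJ)/def2-SVP in the gas phase, in electronic energy, between the separate, relaxed molecules of the two sides. The last entry in the calculation is a -72.5 kcal/mol reaction energy at M06-2X/6-31G(d)//B3LYP-D3(BJ)/def2-SVP in the gas phase, in electronic energy, between the separate, relaxed molecules of the two sides. Outside that comparison, ωB97M-V/def2-TZVP, which benchmarks usually find more accurate, gives this step a barrier of 8.1 kcal/mol and a reaction energy of -68.7 kcal/mol on the same geometries.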